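Bonds to make and break in `FC(F)[C:8]#[N+:1][S-:3].[CH2:9]=[O:5]>>FC(F)[C:8]1=[N:1][S:3][O:5][CH2:9]1`: C8-C9 and S3-O5 form; C8-N1 goes from triple to double; C9-O5 drops to a single bond. The step drawn here, read from left to right, is a 1,3-dipolar cycloaddition of a nitrile sulfide to a carbonyl group. This way round is one of two ways in which these two partners could add; calculation alone does not settle which way such partners take in an experiment. The nitrile sulfide `FC(F)[C:8]#[N+:1][S-:3]` has three atoms in its reacting chain: C8, triply bonded to N1, carries a difluoromethyl group; N1 has the formal plus charge; S3 is terminal and has the formal minus charge. The partner `[CH2:9]=[O:5]` is formaldehyde: C9 carries two hydrogens, and O5 is terminal, doubly bonded to C9. The product `FC(F)[C:8]1=[N:1][S:3][O:5][CH2:9]1` is a neutral five-membered ring: C8 holds the difluoromethyl group beside its double bond to N1, C9 is a ring methylene, and S3 and O5 are now linked to each other. Both barriers start from the separated molecules; B3LYP-D3(BJ)/def2-SVP is the level of geometries, harmonic frequencies and energies alike; the gases are ideal, 1 atm each, 298.15 K; in this class two molecules meet at the saddle point. To the electronic barrier are added the changes in zero-point energy and thermal enthalpy and the entropy term, which is minus the temperature times the change in entropy. This step has an electronic barrier of 6.5 kcal/mol; in free energy it stands at 19.6 kcal/mol: a correction of +13.1 kcal/mol. Taken alone the entropy term amounts to +12.4 kcal/mol; joining two freely moving molecules into one unit at the saddle point trades translation and rotation for vibration. Counted over 52 of the class's steps, the correction has a median of +13.8 kcal/mol; the middle four fifths reach from +12.3 kcal/mol to +15.1 kcal/mol; the step told here lies inside that range. For a further step of the class: its electronic barrier plus 13.8 kcal/mol, margin 1.5 kcal/mol: enough in at least four of five counted steps. On this step the rule predicts 20.3 kcal/mol, the calculation finds 19.6 kcal/mol, 0.7 kcal/mol away, inside the margin.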